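`N/[CH:3]=[N:5]/[C:8](=O)[CH:1]=O`

I start with the ring. At the saddle point the reacting atoms close a ring of five atoms: C1, H3, C3, N5 and C8. I trace it on the drawn reactant, `N/[CH:3]=[N:5]/[C:8](=O)[CH:1]=O`. C3 carries H3 and an amino group. C3 is double-bonded to N5. N5 is joined to C8, a carbonyl carbon. C8 is joined to C1, the aldehyde carbon. That chain is what has to curl round until H3 reaches C1.

Now the bonds. C1-H3 forms. C3-H3 breaks. C8-C1 breaks. With those changes the molecule comes apart into two fragments. One is `O=[CH2:1]`, which takes C1 and the hydrogen H3 with it. The other is `[NH2+]=[C-:3][N:5]=[C:8]=O`. In that fragment C3 has no hydrogen, it is drawn with a negative formal charge, and the nitrogen beside it is drawn with a positive one. C3-N5 drops to a single bond. C8-N5 rises to a double bond, and so does the bond from C3 to the amino nitrogen. I commit to this reading: one hydrogen moves across, one carbon-carbon bond is cut, and the two bonds at N5 swap their drawn order.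

What I still need is the height of the climb. I also need to say how I count, and I fix that now: what follows is electronic energy at B3LYP-D3(BJ)/def2-SVP in the gas phase wherever nothing else is named, with each barrier counted from the minimum at the reactant end of the path. The saddle point and the minima on both sides were optimised at B3LYP-D3(BJ)/def2-SVP; every other level is a single point on those structures.

How high is the barrier at the geometry's own level? For this step I get a 64.6 kcal/mol barrier in electronic energy above the minimum at the reactant end of the path at B3LYP-D3(BJ)/def2-SVP in the gas phase. And where does the path end? The far minimum gives a reaction energy in electronic energy between the minima at the two ends of the path at B3LYP-D3(BJ)/def2-SVP in the gas phase that comes to 41.4 kcal/mol.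

What does the dispersion term do here? I strike it out and find a 64.6 kcal/mol barrier in electronic energy above the minimum at the reactant end of the path at B3LYP/def2-SVP//B3LYP-D3(BJ)/def2-SVP in the gas phase. Put as a shift, at B3LYP-D3(BJ)/def2-SVP, in electronic energy, the D3(BJ) dispersion term moves the barrier, counted from the minimum at the reactant end of the path, by 0.0 kcal/mol, which counts as about the same. The end of the path then shows a reaction energy in electronic energy between the minima at the two ends of the path at B3LYP/def2-SVP//B3LYP-D3(BJ)/def2-SVP in the gas phase that comes to 40.0 kcal/mol.

Next name on my list. The single points there yield a 69.0 kcal/mol barrier in electronic energy above the minimum at the reactant end of the path at M06-2X/def2-TZVP//B3LYP-D3(BJ)/def2-SVP in the gas phase. As a shift, set against B3LYP-D3(BJ)/def2-SVP, M06-2X/def2-TZVP//B3LYP-D3(BJ)/def2-SVP raises the barrier, counted from the minimum at the reactant end of the path, by 4.4 kcal/mol, both in electronic energy in the gas phase. For the products I note a reaction energy in electronic energy between the minima at the two ends of the path at M06-2X/def2-TZVP//B3LYP-D3(BJ)/def2-SVP in the gas phase that comes to 40.2 kcal/mol.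

One level remains. Its end of the path has a reaction energy in electronic energy between the minima at the two ends of the path at ωB97M-V/def2-TZVP//B3LYP-D3(BJ)/def2-SVP in the gas phase that comes to 40.3 kcal/mol. For the climb I write down a 68.7 kcal/mol barrier in electronic energy above the minimum at the reactant end of the path at ωB97M-V/def2-TZVP//B3LYP-D3(BJ)/def2-SVP in the gas phase. Against my starting level, set against B3LYP-D3(BJ)/def2-SVP, ωB97M-V/def2-TZVP//B3LYP-D3(BJ)/def2-SVP raises the barrier, counted from the minimum at the reactant end of the path, by 4.0 kcal/mol, both in electronic energy in the gas phase.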